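The question: how does this step run, bond by bond, from its reactant to its product, and where on the way does its transition state stand? The step as drawn is `CC[C:1]([CH-:10][N+:7](C)(C)[CH2:8][CH:2]=[CH2:4])=[O:5]>>CC[C:1]([C@H:10]([CH2:4][CH:2]=[CH2:8])[N:7](C)C)=[O:5]`. Start with what sits on the reacting atoms. N7 carries the positive charge and bears two methyl groups, and it also holds C8 and C10. C10 carries the negative charge and one hydrogen, and its other neighbour is C1, the carbonyl carbon, which bears O5 and an ethyl group. C8 is a methylene end, joined to C2. C2 carries one hydrogen and is joined by a double bond to C4, a terminal methylene. The chain runs from C10 through N7, C8 and C2 to C4. In the product, N7 is a neutral amine nitrogen with its two methyl groups and C10, and C10 carries C1, N7, one hydrogen and C4. Comparing the two sides, C4-C10 forms and C8-N7 breaks. C2-C8 rises to a double bond, and C4-C2 drops to a single bond. The product has no formal charges. The step drawn here, read from left to right, is a [2,3]-sigmatropic rearrangement of an allylic sulfonium or ammonium ylide.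

Two conventions apply from here on. The bond orders are of Wiberg's kind, in the IAO basis. Unless something else is named, an energy here is an electronic energy at B3LYP-D3(BJ)/def2-SVP in the gas phase and a barrier is counted from the minimum at the reactant end of the path. The path runs in two stages through a single transition state, with no minimum between them.

Where on the path does the transition state lie? The transition state is reached at 23% of the stretch of the path in which the bonds change. How high does it stand above the reactant? The calculation gives a barrier that comes to 7.9 kcal/mol above the minimum at the reactant end of the path, in electronic energy at B3LYP-D3(BJ)/def2-SVP in the gas phase. Beside it stands a barrier that comes to 17.1 kcal/mol above the minimum at the reactant end of the path, in electronic energy at ωB97M-V/def2-TZVP//B3LYP-D3(BJ)/def2-SVP in the gas phase. How far have C4-C10 and C8-N7 changed at the transition state: is it early or late? At the transition state the two forming and breaking bonds stand, on average, at 34% of their change in bond order; under 40% counts as early and over 60% as late, so it is early; the per cent of the stretch measures something else, the place on the way. Which of these two bonds has changed further at that saddle point? At the transition state, C4-C10 is less advanced than C8-N7.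

Look next at C4-C10 and C8-N7, the two bonds named at the start: in the calculation, the point at 25% of the stretch of the path in which the bonds change has an electronic energy at B3LYP-D3(BJ)/def2-SVP in the gas phase of 7.8 kcal/mol above the minimum at the reactant end of the path, with 2.79 Å for C4-C10 (bond order 0.17), 2.11 Å for C8-N7 (0.38). Do these bonds change together, or one after the other? Along the path C8-N7 changes before C4-C10. At what place on the stretch does each reach the middle of its change? C8-N7 is half changed at 21% of the stretch of the path in which the bonds change, and C4-C10 is half changed at 62% of that stretch.

Take C4-C10 and C8-N7 once more, at a second point on the path: the point at 76% of the stretch of the path in which the bonds change has an electronic energy at B3LYP-D3(BJ)/def2-SVP in the gas phase of 6.2 kcal/mol below the minimum at the reactant end of the path, with 1.87 Å for C4-C10 (bond order 0.72), 2.69 Å for C8-N7 (0.04). From the point at 76% of that stretch the energy has 24.0 kcal/mol yet to fall to the minimum at the product end of the path. The step has a reaction energy of -30.2 kcal/mol between the minima at the two ends of the path, in electronic energy at B3LYP-D3(BJ)/def2-SVP in the gas phase.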